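In the reaction `O=C[c:1]1ccc[c:9]([O:4][CH2:6][CH:8]=[CH2:10])[cH:3]1>>O=C[C:1]1=CC=C[C:9](=[O:4])[C@H:3]1[CH2:10][CH:8]=[CH2:6]`, the benzene ring of the reactant carries a formyl group on C1 and an allyloxy group on C9, and these two carbons flank C3, a ring carbon bearing hydrogen. C9 has two ring neighbours that bear hydrogen, and the drawn product places the allyl chain on C3, the neighbour that also adjoins C1. The ether oxygen O4 links C9 to the chain through the methylene carbon C6; C8 is the inner alkene carbon and C10 the terminal methylene carbon. The step is the Claisen rearrangement of an allyl aryl ether, taken here as far as the cyclohexadienone. C3-C10 forms and O4-C6 breaks, which moves the chain from oxygen to carbon and attaches it through its other end. Within the chain, C8-C10 drops to a single bond and C6-C8 rises to a double bond, and C6 is the terminal methylene carbon of the product. C9-O4 rises to a double bond, which makes C9 a ketone carbon. On the ring, C3-C9 and C1-C3 each drop to a single bond. C3 is then a tetrahedral stereocentre holding its hydrogen, the allyl chain and its two ring neighbours. The formyl group remains on C1, which keeps a double bond to its other ring neighbour. The product ring holds six carbons and two carbon-carbon double bonds, with the ketone beside the stereocentre. At the saddle point, C3, C9, O4, C6, C8 and C10 form a six-membered ring with a boat shape, and C1-C3 lies outside that ring.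

No structure was relaxed in a solvent: each number there rests on single points at the gas-phase geometries and is set against the gas phase; energies are electronic, at B3LYP-D3(BJ)/def2-SVP, the barrier counted from the minimum at the reactant end of the path; 0.5 kcal/mol or less counts as about the same. The calculation gives this rearrangement a barrier of 36.5 kcal/mol in the gas phase. In the conductor-like model acetonitrile lowers the barrier by 1.7 kcal/mol and toluene lowers it by 0.9 kcal/mol. In SMD acetonitrile lowers the barrier by 1.2 kcal/mol and toluene lowers it by 0.5 kcal/mol: the second counts as about the same as in the gas phase. The conductor-like model and SMD lie within 0.5 kcal/mol of each other in the barrier, for each solvent. By charge is meant the IAO charge. The labelled atoms are the ring carbons C1, C3 and C9, the ether oxygen O4 and the chain carbons C6, C8 and C10, and the bonds that change at them are C3-C10, O4-C6, C9-O4, C6-C8, C8-C10, C3-C9 and C1-C3. The labelled atoms bear 0.21 e more charge, whatever its sign, at the transition state than at the reactant end of the path. In every 100 steps computed alike whose labelled atoms bear over 0.10 e more charge, signs aside, at the transition state, acetonitrile in the conductor-like model lowers the barrier in 64, raises it in 16 and leaves it about the same in 20: this step belongs to the 64 with the lower barrier; in SMD acetonitrile lowers this step's barrier.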